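I begin with the reactant, `[H]/N=[C:4](\[O:1]N)[CH2:3]/[C:8](N)=N\[H]`. C4 carries an imine nitrogen, the aminooxy oxygen O1 and the methylene carbon C3. C3 sits between C4 and C8. C8 carries an amino group and an imine nitrogen of its own. The products are `N=[C:4]=[CH2:3]` and `[H]/N=[C:8](/N)[O:1]N`.

I list the changes. C8-O1 forms. C3-C8 breaks. C4-O1 breaks. In the product C3 and C4 share a double bond. The four reacting atoms O1, C4, C3 and C8 make up a four-membered ring at the transition state.

I take in a guess made from the structures alone. The forecaster reasoned that a four-centre array has poor orbital overlap, and it expected the barrier to be governed by that. It thought the nitrogen atoms would soften the cost. The forecaster judged the aminooxy group a competent leaving group. It reasoned that the lone pair of the nitrogen on C4 could relieve the electron deficiency developing there, so it expected C4-O1 to be the further along of the two breaking bonds. The forecaster thought C3-C8 less polar and less assisted, so that bond should have given up a smaller share of its bond order. It nevertheless expected C3-C8 to be the longer of the two in absolute length.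

The energies are electronic energies at B3LYP-D3/TZVP in the gas phase, each side as the set optimised it, each molecule on its own: the energies and the saddle point come from the RGD1 data set, which assigned the saddle point to this reaction with a trained classifier and reports no path followed from it at a DFT level. Ours are the bond orders (Wiberg, IAO basis) and the IAO charges, at B3LYP-D3(BJ)/def2-SVP on the set's geometries.

I look at the geometry. The saddle point shows lengths of 1.75 Å for C8-O1 and 1.78 Å for C3-C8 and 2.18 Å for C4-O1 at the transition state. For the carbon-carbon distance, the forecast of 2.15 Å for C3-C8 was 0.37 Å too long. The forecast of 2.00 Å for C4-O1 was 0.18 Å too short.

How far has each bond come? In shares of bond order, C4-O1 has made 80% of its change in bond order, and C3-C8 has made 37% of its change in bond order. The new bond gets its own figure: C8-O1 has made 51% of its change in bond order. On the two breaking bonds, the blind forecast that C4-O1 would be further along than C3-C8 at the transition state holds: C4-O1 is further along than C3-C8 at the transition state. I also note that the saddle point is central.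

How high is the climb? The calculation finds an 85.5 kcal/mol barrier above the reactant. The blind forecast of 45.0 kcal/mol for the barrier was 40.5 kcal/mol too low. I set the two sides against each other and get a reaction energy of 37.9 kcal/mol. The way back has a reverse barrier of 47.7 kcal/mol above the separate products.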